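At the reactant end of the path no bond has started to change, and everything that can be said there comes from the drawing. So the drawing has to be read with care before any number is allowed in. The reaction as drawn is `C[C:3](C)=[S+:4][O-:1].C[C:9]#[C:7]C(F)F>>C[C:3]1(C)[S:4][O:1][C:9](C)=[C:7]1C(F)F`. The step drawn here, read from left to right, is a 1,3-dipolar cycloaddition of a sulfine (a thiocarbonyl oxide) to an alkyne.

Take the left side. In the sulfine `C[C:3](C)=[S+:4][O-:1]`, C3 bears two methyl groups and is double-bonded to S4. S4 carries a formal positive charge and is bonded to O1, which carries a formal negative charge. In the alkyne `C[C:9]#[C:7]C(F)F`, C9 bears a methyl group, C7 bears a difluoromethyl group, and a triple bond joins the two carbons. The two molecules share no bond as drawn.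

Now compare the right side, `C[C:9]1=[C:7](C(F)F)[C:3](C)(C)[S:4][O:1]1`. What has to differ? C3-C7 forms and O1-C9 forms, so a ring closes through C3, S4, O1, C9 and C7. That ring has five atoms. C3-S4 drops to a single bond. C7-C9, a triple bond on the left, is a double bond on the right.

So much is certain from the structures, and a careful reader stops there, because the drawing says nothing about the path between its two sides. What has to be known? Does the path run through an intermediate or through one stage? How high is the barrier? Where on the path does the transition state lie? At which point does each new bond reach the middle of its change? What energy separates the two ends?

None of these can be answered until the terms are fixed. Energies are given in electronic energy at B3LYP-D3(BJ)/def2-SVP in the gas phase, unless something else is named, and a barrier is counted from the complex of the two partners. By bond order is meant the Wiberg bond order in the IAO basis.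

The shape of the whole profile comes before any single point, as every later number is read against it. The path runs in one stage.

What is there to look at on the way up? The atoms that must become bonded, C3 with C7 and O1 with C9, and the energy at that geometry. At 26% of the stretch of the path in which the bonds change the electronic energy at B3LYP-D3(BJ)/def2-SVP in the gas phase is 19.6 kcal/mol above the complex of the two partners, with C3-C7 at 2.45 Å (bond order 0.16), O1-C9 at 2.25 Å (0.18).

One point settles little by itself, so the next thing to ask for is the place of the saddle point. The transition state lies at 39% of the stretch of the path in which the bonds change. Judged by how far the bond changes have come, the transition state is early.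

How high is that saddle point? The calculation places it at a barrier of 21.3 kcal/mol in electronic energy above the complex of the two partners at B3LYP-D3(BJ)/def2-SVP in the gas phase. Next to that figure stands a barrier of 27.7 kcal/mol in electronic energy above the complex of the two partners at ωB97M-V/def2-TZVP//B3LYP-D3(BJ)/def2-SVP in the gas phase.

The two new bonds still have to be examined one at a time. At what point of the stretch has each reached the middle of its change? C3-C7 is half changed at 52% of the stretch of the path in which the bonds change, and O1-C9 is half changed at 55% of that stretch.

The remaining place to inspect is the far edge of the stretch, where the same two pairs of atoms and the energy can be read once again. At 100% of the stretch of the path in which the bonds change the electronic energy at B3LYP-D3(BJ)/def2-SVP in the gas phase is 31.6 kcal/mol below the complex of the two partners, with C3-C7 at 1.64 Å (bond order 0.93), O1-C9 at 1.40 Å (1.03).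

The point at 100% of that stretch is not the path's end: its energy stands 19.2 kcal/mol above the minimum at the product end of the path. The whole path carries a reaction energy of -50.8 kcal/mol in electronic energy between the minima at the two ends of the path at B3LYP-D3(BJ)/def2-SVP in the gas phase. A basis as small as def2-SVP describes oxidised sulfur poorly. With the geometries unchanged, a better level, ωB97M-V/def2-TZVP, gives this step a reaction energy of -43.5 kcal/mol.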